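Which bonds change in this step, and how high is its barrier?

Take the drawing as it stands: `O=[c:9]1[o:7][n:1][c:8](-[c:2]2cccc(-c3ccc(Br)cc3)c2)[o:4]1>>O=[C:9]=[O:7].Brc1ccc(-c2ccc[c:2]([N:1]=[C:8]=[O:4])c2)cc1`. The left side holds one molecule, and its heterocycle has five ring atoms: two carbons, two oxygens and one nitrogen. Walk round it by label. C9 carries a carbonyl oxygen outside the ring and is bonded to O7 and O4. O7 is bonded to N1, a double bond joins N1 to C8, and C8 is bonded to O4, which closes the ring back to C9.

Now look at the groups on those atoms. C8 is the ring atom that bears a substituent: an aryl group attached through its ring carbon C2. That aryl ring carries, meta to C2, a phenyl ring, and this one has a bromine para to the link between the two rings. N1 bears no substituent at all; its neighbours are O7 and C8. C9 bears oxygens alone.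

The right side holds two molecules. One, `O=[C:9]=[O:7]`, is carbon dioxide, built from C9, O7 and the carbonyl oxygen, which stays on C9. The other, `[O:4]=[C:8]=[N:1][c:2]1cccc(-c2ccc(Br)cc2)c1`, is an isocyanate: the aryl group stands on N1, N1 is bonded to C8, and C8 is bonded to O4. The bromine and both six-membered carbon rings appear unchanged there.

So count what has to change. One bond forms and three break. The aryl group starts on C8 and ends on N1: C2-C8 breaks and C2-N1 forms. The heterocycle opens in two places: N1-O7 breaks and C9-O4 breaks. C9 leaves with its two oxygens, so O7-C9 rises to a double bond. O4 stays on C8, and C8-O4 rises to a double bond. All of these changes belong to the same step.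

How high, then, is the saddle point of that step?

Energies are electronic, at B3LYP-D3(BJ)/def2-SVP; the barrier is counted from the minimum at the reactant end of the path; each number in a solvent rests on single points at the gas-phase geometries and is set against the gas phase; 0.5 kcal/mol or less counts as about the same. For this step the calculation finds a barrier of 42.2 kcal/mol in the gas phase. In acetonitrile the conductor-like model lowers the barrier by 0.5 kcal/mol and SMD lowers it by 0.6 kcal/mol: the first counts as about the same as in the gas phase. In toluene the conductor-like model lowers the barrier by 0.2 kcal/mol and SMD lowers it by 0.2 kcal/mol: both count as about the same as in the gas phase. In the conductor-like model the barrier comes out about the same in acetonitrile and in toluene: 0.3 kcal/mol apart. The charges are IAO charges. The labelled atoms as drawn are the ring carbon C2 of the aryl group and C8, N1, O7, C9 and O4 of the heterocycle; at them C2-N1 forms, C2-C8, N1-O7 and C9-O4 break, and C8-O4 and O7-C9 rise to double bonds. The labelled atoms bear 0.36 e more charge, whatever its sign, at the transition state than at the reactant end of the path. Of every 100 steps computed alike whose labelled atoms bear over 0.10 e more charge, signs aside, at the transition state, acetonitrile in the conductor-like model lowers the barrier in 62, leaves it about the same in 21 and raises it in 17: this step is one of the 21 with about the same barrier; in SMD acetonitrile lowers this step's barrier.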